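`c1ccc(O[C@H:5]2[CH:7]=[CH:9][O:1]2)cc1`

A: Take the reactant as drawn. C5 carries the phenoxy group, a hydrogen and the ring oxygen O1. Next to C5 stands C7, doubly bonded to C9, and C9 carries a hydrogen and is bonded to O1. The whole step: `c1ccc(O[C@H:5]2[CH:7]=[CH:9][O:1]2)cc1>>c1ccc(O/[CH:5]=[CH:7]/[CH:9]=[O:1])cc1`.

B: What about the ring?

A: The reactant holds a ring of four atoms, one of them oxygen. The product is an open chain, with the phenoxy group at one end and an aldehyde at the other.

B: Then which bonds have to change?

A: O1-C5 breaks. O1-C9 rises to a double bond. C7-C5 rises to a double bond. C9-C7 drops to a single bond. The step drawn here, read from left to right, is a four-electron ring opening of a 2H-oxete.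

B: So what is open? How high is the saddle point, from which point is it counted, and does the number stay put when the level or the medium changes?

A: The level is ωB97M-V/def2-TZVP//B3LYP-D3(BJ)/def2-SVP in the gas phase and the energies are given in electronic energy, unless something else is named; a barrier is counted from the reactant at its lowest located minimum. For this step, the calculation arrives at a 14.5 kcal/mol barrier in electronic energy above the reactant at its lowest located minimum at ωB97M-V/def2-TZVP//B3LYP-D3(BJ)/def2-SVP in the gas phase.

B: Does the count have a second starting point?

A: Yes, the path has one of its own. Taken from there, the count comes to a 13.9 kcal/mol barrier in electronic energy above the minimum at the reactant end of the path at ωB97M-V/def2-TZVP//B3LYP-D3(BJ)/def2-SVP in the gas phase.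

B: Keep the geometries and swap the level. What does each one give?

A: The barrier in electronic energy above the reactant at its lowest located minimum in the gas phase, always with the saddle point and the minima on both sides as optimised at B3LYP-D3(BJ)/def2-SVP, comes to 11.0 kcal/mol at B3LYP-D3(BJ)/def2-SVP, 11.6 kcal/mol at B3LYP/6-31G(d), 10.2 kcal/mol at B3LYP-D3(BJ)/6-31G(d), 16.8 kcal/mol at M06-2X/6-311+G(d,p) and 14.5 kcal/mol at ωB97M-V/def2-TZVP.

B: And each shift against the level of the geometry itself?

A: Start here: in electronic energy in the gas phase, the change from B3LYP-D3(BJ)/def2-SVP to B3LYP/6-31G(d)//B3LYP-D3(BJ)/def2-SVP moves the barrier, counted from the reactant at its lowest located minimum, by 0.6 kcal/mol, which counts as about the same.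

B: And the remaining two?

A: Next, in electronic energy in the gas phase, the change from B3LYP-D3(BJ)/def2-SVP to B3LYP-D3(BJ)/6-31G(d)//B3LYP-D3(BJ)/def2-SVP moves the barrier, counted from the reactant at its lowest located minimum, by 0.7 kcal/mol, which counts as about the same. Then, in electronic energy in the gas phase, the change from B3LYP-D3(BJ)/def2-SVP to M06-2X/6-311+G(d,p)//B3LYP-D3(BJ)/def2-SVP raises the barrier, counted from the reactant at its lowest located minimum, by 5.9 kcal/mol.

B: What do the continuum models of the two solvents do to the count?

A: Going from the gas phase to a conductor-like polarizable continuum model of acetonitrile at B3LYP-D3(BJ)/def2-SVP, in electronic energy, moves the barrier, counted from the reactant at its lowest located minimum, by 0.6 kcal/mol, which counts as about the same. With the second model of that solvent, going from the gas phase to the SMD (solvation model based on density) continuum model of acetonitrile at B3LYP-D3(BJ)/def2-SVP, in electronic energy, moves the barrier, counted from the reactant at its lowest located minimum, by 0.1 kcal/mol, which counts as about the same. Going from the gas phase to a conductor-like polarizable continuum model of toluene at B3LYP-D3(BJ)/def2-SVP, in electronic energy, moves the barrier, counted from the reactant at its lowest located minimum, by 0.3 kcal/mol, which counts as about the same. For the other model, going from the gas phase to the SMD (solvation model based on density) continuum model of toluene at B3LYP-D3(BJ)/def2-SVP, in electronic energy, moves the barrier, counted from the reactant at its lowest located minimum, by 0.1 kcal/mol, which counts as about the same.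

B: Where does the step lead?

A: The step has a reaction energy of -29.7 kcal/mol in electronic energy between the minima at the two ends of the path at B3LYP-D3(BJ)/def2-SVP in the gas phase. Its path shows a reaction energy of -24.9 kcal/mol in electronic energy between the minima at the two ends of the path at ωB97M-V/def2-TZVP//B3LYP-D3(BJ)/def2-SVP in the gas phase.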